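The two molecules are `FC(F)(F)[C:7]#[N+:4][O-:1]` and `C[C:5]1=[CH:3]CCCC1=O`. In the first, C7 bears a trifluoromethyl group and is joined through N4 to the terminal oxygen O1, which is drawn with a negative formal charge next to a positive N4. In the second, C5 carries a methyl group and sits next to the ring carbonyl, while C3 carries one hydrogen and a ring methylene.

Which bonds must change? C7-C3 forms and O1-C5 forms, giving `C[C@@:5]12C(=O)CCC[C@@H:3]1[C:7](C(F)(F)F)=[N:4][O:1]2`. C7-N4 drops to a double bond, and C3-C5 drops to a single bond. The reacting atoms form a ring of five atoms at the transition state, and C5 ends up with four non-hydrogen neighbours.

How high should the climb be? The forecaster reasoned that the trifluoromethyl group pulls electron density out of the first molecule. It reasoned that the conjugated carbonyl leaves the second partner poor in electrons too, so that neither would be a good donor. The methyl group on C5 was expected to resist the making of a quaternary centre. The barrier should therefore lie somewhat above that of simple alkenes. For the reaction energy, the forecaster argued that two pi bonds are traded for two sigma bonds, and it expected the loss of enone conjugation to trim the release a little.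

A convention comes before any energy: barriers are counted from the separated molecules; unless something else is named they are given in electronic energy, in the gas phase, at ωB97M-V/def2-TZVP//B3LYP-D3(BJ)/def2-SVP. For this saddle point the calculation finds a barrier in electronic energy above the separated molecules at ωB97M-V/def2-TZVP//B3LYP-D3(BJ)/def2-SVP in the gas phase that comes to 10.7 kcal/mol. The blind forecast of 15.0 kcal/mol for the barrier in electronic energy above the separated molecules at ωB97M-V/def2-TZVP//B3LYP-D3(BJ)/def2-SVP in the gas phase lies 4.3 kcal/mol over the calculated value. Across the whole step there is a reaction energy in electronic energy between the separate, relaxed molecules of the two sides at ωB97M-V/def2-TZVP//B3LYP-D3(BJ)/def2-SVP in the gas phase that comes to -52.2 kcal/mol. On the energy of reaction, the blind forecast of -40.0 kcal/mol for the reaction energy in electronic energy between the separate, relaxed molecules of the two sides at ωB97M-V/def2-TZVP//B3LYP-D3(BJ)/def2-SVP in the gas phase lies 12.2 kcal/mol over the calculated value.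

What does the kind of energy do to the figure? With the vibrational ground level included, going from electronic energy to electronic energy with zero-point energy at B3LYP-D3(BJ)/def2-SVP in the gas phase moves the barrier, counted from the separated molecules, by 0.5 kcal/mol, which counts as about the same. The enthalpy of activation is the difference in heat content between the saddle point and the starting point, thermal energy of motion included. Here going from electronic energy to enthalpy at B3LYP-D3(BJ)/def2-SVP in the gas phase moves the barrier, counted from the separated molecules, by 0.2 kcal/mol, which counts as about the same. The free energy is a different matter: the same saddle point has a barrier in free energy (low modes after Grimme, 1 atm) above the separated molecules at ωB97M-V/def2-TZVP//B3LYP-D3(BJ)/def2-SVP in the gas phase that comes to 24.9 kcal/mol. Changing the standard state leaves a barrier in free energy (low modes after Grimme, 1 M) above the separated molecules at ωB97M-V/def2-TZVP//B3LYP-D3(BJ)/def2-SVP in the gas phase that comes to 23.0 kcal/mol.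

From where is the count taken? The two partners can meet in a complex ahead of the saddle point, and that complex is a zero of its own. Taken from there, the step shows a barrier in electronic energy above the complex of the two partners at ωB97M-V/def2-TZVP//B3LYP-D3(BJ)/def2-SVP in the gas phase that comes to 15.0 kcal/mol.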